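The forecaster thought at once of a four-centre exchange, and it expected a very high barrier. The reactants are `N[C:9](=O)[O:5]O` and `C[CH2:3]C`, and the products are `C[CH:3](C)[C:9](N)=O` and `O[OH:5]`. Reading the drawn structures, C3-H3 breaks and C9-O5 breaks. C3-C9 forms and H3-O5 forms. The reacting atoms C3, H3, O5 and C9 make a ring of four atoms at the transition state.

The forecaster reasoned that an unactivated alkane bond to hydrogen is neither nucleophilic nor acidic. It thought that nothing in the reactant prepares C3 to attack C9. To the forecaster the four-membered arrangement should also give poor orbital overlap and closed-shell repulsion. The forecaster argued that the amino group on C9 would stabilise acylium-like character. It pictured a carbamoyl cation paired with a hydroperoxide anion, and it expected that anion to pull H3 from C3. The forecaster judged that the secondary centre at C3 should carry partial positive or radical character somewhat better than a primary one would. It concluded that these effects should take a little off the barrier.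

On geometry, the forecaster expected C9-O5 to be largely broken at the transition state. It thought that C3-C9 would still be well short of its final length. The forecaster reasoned that a five-coordinate-like C3 should keep that contact long. It pictured H3 lying between its two partners. With the leaving bond stretched and the new carbon-carbon bond only partly made, the forecaster judged that the transition state should be central.

The RGD1 data set reports no path followed from this saddle point at a DFT level; it assigned the saddle point to this reaction with a trained classifier. The saddle point and the energies are the set's: electronic energies at B3LYP-D3/TZVP in the gas phase, each side as the set optimised it, each molecule on its own. Ours, at B3LYP-D3(BJ)/def2-SVP on the set's geometries, are the bond orders (Wiberg, IAO basis) and the IAO charges.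

The new carbon-carbon contact is the natural place to begin. The optimised saddle point has C3-C9 measuring 2.04 Å at the transition state. For this contact, the forecast of 2.15 Å for C3-C9 is 0.11 Å longer than the calculated value and counts as a hit. Next comes the bond from the carbamoyl carbon to the hydroperoxy oxygen, and the same geometry shows C9-O5 measuring 1.99 Å. The forecast of 2.05 Å for C9-O5 is 0.06 Å longer than the calculated value and counts as a hit.

The hydrogen sits in the same four-membered ring. The structure places it with C3-H3 measuring 1.35 Å and H3-O5 measuring 1.39 Å.

Lengths tell a bench chemist only part of what is bound to what, and the bond orders fill in the rest. Among the two breaking bonds, the bond order of C3-H3 at the transition state, 0.36, is larger than that of C9-O5, 0.29. Among the two forming bonds, the bond order of H3-O5 at the transition state, 0.25, is smaller than that of C3-C9, 0.34.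

How far has each bond come between the reactant picture and the product picture? For the breaking bonds, C9-O5 has made 72% of its change in bond order at the transition state, and C3-H3 has made 62% of its change in bond order. For the forming bonds, C3-C9 has made 36% of its change in bond order, and H3-O5 has made 29% of its change in bond order. Setting a breaking bond beside a forming one at the carbamoyl carbon: at the transition state, C3-C9 is less advanced than C9-O5. At the hydrogen, C3-H3 is further along than H3-O5 at the transition state. Over the whole ring, on average the four forming and breaking bonds stand at 50% of their change in bond order at the transition state. As to the look of the saddle point, the blind forecast that the transition state would be central holds: this is a central transition state.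

That leaves the energies. Comparing the two sides, the calculation finds a reaction energy of 6.8 kcal/mol. For the back reaction there is a 68.6 kcal/mol reverse barrier above the separate products. In the forward direction the computed result is a barrier of 75.4 kcal/mol above the separate reactants. On that height, the blind forecast of 82.0 kcal/mol for the barrier lies 6.6 kcal/mol over the calculated value.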